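Two bonds have to be made in `Br/[CH:2]=[CH:3]/[CH:8]=[CH2:1].C[N:5]=[O:9]>>C[N:5]1[C@H:2](Br)[CH:3]=[CH:8][CH2:1][O:9]1`: C2-N5 and C1-O9. The step drawn here, read from left to right, is a hetero-Diels-Alder reaction of a diene with a heterodienophile. The diene is `[CH2:1]=[CH:8]/[CH:3]=[CH:2]/Br`, a bromobutadiene with its chain running C2, C3, C8, C1 and with double bonds at C2-C3 and C8-C1. C2 carries the bromine and one hydrogen, and C1 is the methylene end. The heterodienophile is `C[N:5]=[O:9]`, nitrosomethane, with a double bond at N5-O9 and a methyl group on N5; O9 carries no substituent. C2-N5 forms at the brominated end of the diene and C1-O9 forms at its methylene end. C2-C3, C8-C1 and N5-O9 each drop to a single bond, and C3-C8 rises to a double bond. The product `C[N:5]1[O:9][CH2:1][CH:8]=[CH:3][C@H:2]1Br` is a six-membered ring holding the two new bonds, and C2, a stereocentre as drawn, bears bromine, hydrogen and N5. The transition state in the calculation is endo, and its reacting atoms form a ring of six atoms. Measured from the separated molecules, the two barriers share one level, B3LYP-D3(BJ)/def2-SVP, which also gave geometries and harmonic frequencies; each gas counts as ideal, 1 atm, 298.15 K; in this class two molecules meet at the saddle point. Three terms lead from the electronic barrier to the free energy of activation: zero-point energy, thermal enthalpy, and minus the temperature times the entropy, each as a change. This step has an electronic barrier of 4.6 kcal/mol; in free energy it stands at 19.9 kcal/mol: a correction of +15.3 kcal/mol. At the saddle point the two partners travel and tumble as one body; the free motion that is lost shows in the entropy term, +14.0 kcal/mol by itself. Over 630 counted steps of the class: a median correction of +15.1 kcal/mol, +14.2 kcal/mol to +15.9 kcal/mol for four in five; this step's correction lies inside that range. An estimate for a further step of the class: its electronic barrier and 15.1 kcal/mol on top, give or take 0.9 kcal/mol; at least four counted steps in five bear that out. This step's own sum, 19.7 kcal/mol, misses the computed 19.9 kcal/mol by 0.2 kcal/mol: inside the margin. With the geometries unchanged, a better level, ωB97M-V/def2-TZVP, gives this step an electronic barrier of 13.7 kcal/mol.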